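`COC(=O)[C:5]1=[CH:4][CH:1]=[CH:2][CH2:7][S:9](=O)(=O)[CH2:3]1`

The sulfonyl sulfur S9 of the reactant stands between two methylene carbons, C7 and C3, in a seven-membered ring, and the ester group sits on C5, the ring carbon bonded to C3. The step as drawn is `COC(=O)[C:5]1=[CH:4][CH:1]=[CH:2][CH2:7][S:9](=O)(=O)[CH2:3]1>>COC(=O)[C:5](/[CH:4]=[CH:1]\[CH:2]=[CH2:7])=[CH2:3].O=[S:9]=O`. As drawn, from left to right, this step is a cheletropic loss of sulfur dioxide from a 2,7-dihydrothiepine 1,1-dioxide to a hexa-1,3,5-triene whose middle double bond is cis along the chain. In the reactant, C5 is double-bonded to C4 and C2 is double-bonded to C1; C1-C4 is the single bond between these two double bonds, and C2 is bonded to C7. C4, C1 and C2 each bear one hydrogen. C7-S9 and C3-S9 break, and S9 departs with its two oxygen atoms as `O=S=O`. C7-C2, C1-C4 and C5-C3 each rises to a double bond, while C2-C1 and C4-C5 each drops to a single bond. The new open chain is `[CH2:7]=[CH:2]/[CH:1]=[CH:4]\[C:5](=[CH2:3])C(=O)OC`: C3 and C7 are methylene ends, and C5 bears the ester group on a carbon that carries the new double bond to C3. Electronic energies in the gas phase, barriers from the reactant at its lowest located minimum; both levels on geometries from B3LYP-D3(BJ)/def2-SVP. The barrier of this step: 21.0 kcal/mol at B3LYP-D3(BJ)/def2-SVP; 37.7 kcal/mol at ωB97M-V/def2-TZVP; the move, +16.7 kcal/mol. The median move among 137 steps of its class computed alike is +16.9 kcal/mol; eight of ten moves range from +16.2 kcal/mol to +17.3 kcal/mol: this step lies inside that span. The class's median added to the barrier at B3LYP-D3(BJ)/def2-SVP estimates the barrier at ωB97M-V/def2-TZVP for a next step computed alike, 0.7 kcal/mol being the allowance: in eight of ten cases or more a counted step stayed within the allowance. With nothing added this step's barriers at B3LYP-D3(BJ)/def2-SVP and at ωB97M-V/def2-TZVP lie 16.7 kcal/mol apart; adding the median gives 37.9 kcal/mol and leaves 0.2 kcal/mol: within the allowance. This step is one of the 137 steps counted.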